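I start from the drawing: `C[C:4]1=[CH:3][CH:10]=[C:1](Br)[CH2:8][S:7](=O)(=O)[CH2:9]1>>C[C:4](/[CH:3]=[CH:10]\[C:1](Br)=[CH2:8])=[CH2:9].O=[S:7]=O`.

Two bonds have to break, C8-S7 and C9-S7. No pair of atoms that stands apart on the left is joined on the right. The carbon skeleton still has to reorganise. C8-C1 rises to a double bond, C10-C3 rises to a double bond, and C4-C9 rises to a double bond. C1-C10 drops to a single bond, and C3-C4 drops to a single bond.

As drawn, from left to right, this step is a cheletropic loss of sulfur dioxide from a 2,7-dihydrothiepine 1,1-dioxide to a hexa-1,3,5-triene whose middle double bond is cis along the chain.

The ring as drawn has seven atoms, with S7 between C8 and C9, the bromine on C1 and the methyl group on C4. S7 leaves with its two oxygens as sulfur dioxide.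

The structures tell me which bonds change. They give me no height. How high is the saddle point? And how far does that number differ from one level to the next? I take the geometries from one level alone: B3LYP-D3(BJ)/def2-SVP, in the gas phase. The saddle point and the minima on both sides were optimised there. Every other level is a single point on those geometries.

What follows is electronic energy at B3LYP-D3(BJ)/def2-SVP in the gas phase wherever nothing else is named, with each barrier counted from the reactant at its lowest located minimum. My starting number is a barrier of 19.8 kcal/mol above the reactant at its lowest located minimum, in electronic energy at B3LYP-D3(BJ)/def2-SVP in the gas phase.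

Now I change the basis set alone. That single point gives a barrier of 25.1 kcal/mol above the reactant at its lowest located minimum, in electronic energy at B3LYP-D3(BJ)/def2-TZVP//B3LYP-D3(BJ)/def2-SVP in the gas phase.

Next I change the functional and hold that basis set. Here the calculation has a barrier of 34.0 kcal/mol above the reactant at its lowest located minimum, in electronic energy at M06-2X/def2-TZVP//B3LYP-D3(BJ)/def2-SVP in the gas phase.

One more functional, same basis set. With it I get a barrier of 36.7 kcal/mol above the reactant at its lowest located minimum, in electronic energy at ωB97M-V/def2-TZVP//B3LYP-D3(BJ)/def2-SVP in the gas phase.

What about the two sides alone, the ring against the triene and sulfur dioxide? I begin again with an 18.2 kcal/mol reaction energy between the separate, relaxed molecules of the two sides, in electronic energy at B3LYP-D3(BJ)/def2-SVP in the gas phase. The change of basis set brings a 21.1 kcal/mol reaction energy between the separate, relaxed molecules of the two sides, in electronic energy at B3LYP-D3(BJ)/def2-TZVP//B3LYP-D3(BJ)/def2-SVP in the gas phase. The two remaining single points give a 24.6 kcal/mol reaction energy between the separate, relaxed molecules of the two sides, in electronic energy at M06-2X/def2-TZVP//B3LYP-D3(BJ)/def2-SVP in the gas phase and a 24.6 kcal/mol reaction energy between the separate, relaxed molecules of the two sides, in electronic energy at ωB97M-V/def2-TZVP//B3LYP-D3(BJ)/def2-SVP in the gas phase.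

Back to the saddle point. How large is each shift against the level of the geometry? I keep the same order. For the change of basis set, set against B3LYP-D3(BJ)/def2-SVP, B3LYP-D3(BJ)/def2-TZVP//B3LYP-D3(BJ)/def2-SVP raises the barrier, counted from the reactant at its lowest located minimum, by 5.3 kcal/mol, both in electronic energy in the gas phase. With the next functional, set against B3LYP-D3(BJ)/def2-SVP, M06-2X/def2-TZVP//B3LYP-D3(BJ)/def2-SVP raises the barrier, counted from the reactant at its lowest located minimum, by 14.2 kcal/mol, both in electronic energy in the gas phase. And with the last one, set against B3LYP-D3(BJ)/def2-SVP, ωB97M-V/def2-TZVP//B3LYP-D3(BJ)/def2-SVP raises the barrier, counted from the reactant at its lowest located minimum, by 16.9 kcal/mol, both in electronic energy in the gas phase.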